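The bonds to be made and those to be changed carry their atom labels in the reaction as drawn, `CC(=O)[C:6]#[N+:8][S-:4].CC[C:3]#[C:9]C(=O)OC>>CC[c:3]1[s:4][n:8][c:6](C(C)=O)[c:9]1C(=O)OC`. The step drawn here, read from left to right, is a 1,3-dipolar cycloaddition of a nitrile sulfide to an alkyne.

The nitrile sulfide `CC(=O)[C:6]#[N+:8][S-:4]` is a chain of three reacting atoms, C6, N8 and S4. C6 is triple-bonded to N8, which carries a formal positive charge, and N8 is singly bonded to S4, which carries a formal negative charge, leaving the molecule neutral overall. Beyond this chain, C6 bears an acetyl group, joined through its carbonyl carbon. S4 is the terminal atom and bears no substituent. The alkyne `CC[C:3]#[C:9]C(=O)OC` has its triple bond between C3 and C9. C3 bears an ethyl group, and C9 bears a methyl ester group, joined through the ester carbonyl carbon. Both alkyne carbons are substituted, and neither reactant contains a ring.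

Each end of the chain meets one alkyne carbon: C6 pairs with C9, and S4 pairs with C3. C6-C9 forms and S4-C3 forms, so two new bonds join the molecules, and no bond breaks as drawn. C6-N8 and C9-C3, both triple bonds in the reactants, are no longer triple in the product. The sulfur and nitrogen atoms stay bonded to each other. The product `CC[c:3]1[s:4][n:8][c:6](C(C)=O)[c:9]1C(=O)OC` has a new five-membered ring with no formal charges. In it, C3 bears S4 and the ethyl group, C9 bears C6 and the ester group, and C6 bears N8 and the acetyl group.

Gas phase, electronic energies, barriers from the separated molecules; the geometries come from B3LYP-D3(BJ)/def2-SVP. From B3LYP/def2-SVP to B3LYP-D3(BJ)/def2-SVP this step's barrier goes from 12.3 kcal/mol to 2.9 kcal/mol: by -9.4 kcal/mol. The 298 steps of its class computed alike show -8.1 kcal/mol in the median for that change, eight of ten between -10.0 kcal/mol and -6.1 kcal/mol: this step lies inside that span. In eight of ten or more of these steps the class's median, added to the barrier at B3LYP/def2-SVP, gave the barrier at B3LYP-D3(BJ)/def2-SVP to within 2.0 kcal/mol: on a next step of the class computed alike allow for that much. This step's own sum, 4.2 kcal/mol, misses its barrier at B3LYP-D3(BJ)/def2-SVP by 1.3 kcal/mol: within the allowance.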